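`[CH:6]#[N+:4][S-:8].C[C:3](C)=[CH:2]C1CC1`

Notes to self, on reading this step from the drawing. C3 and C2 are the two ends of the double bond in `C[C:3](C)=[CH:2]C1CC1`. C3 carries two methyl groups, and C2 carries one hydrogen and a cyclopropyl ring. In `[CH:6]#[N+:4][S-:8]` the chain runs from C6, which bears a hydrogen, through N4 with its formal plus charge to S8 with its formal minus charge. The whole step as drawn: `[CH:6]#[N+:4][S-:8].C[C:3](C)=[CH:2]C1CC1>>C[C:3]1(C)[CH:6]=[N:4][S:8][C@H:2]1C1CC1`. As drawn, from left to right, this step is a 1,3-dipolar cycloaddition of a nitrile sulfide to an alkene. Two bonds form, C6-C3 and S8-C2, while C3-C2 drops to a single bond and C6-N4 drops from a triple to a double bond. The product is a five-membered ring holding sulfur and nitrogen side by side, and the cyclopropyl ring stays attached.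

The forecaster reasoned that the nitrile sulfide was a weakly bound, high-energy dipole and reactive toward ordinary alkenes. The forecaster expected the two methyl groups on C3 to make the alkene a better donor. The forecaster argued that those methyl groups would still push the barrier up, but that the reactivity of the dipole would keep it in check. For the overall energy, the forecaster reasoned that two strong sigma bonds would replace one pi bond and the weak bonding of the dipole. The new quaternary carbon should temper that payoff only slightly.

How high is the climb? The level is ωB97M-V/def2-TZVP//B3LYP-D3(BJ)/def2-SVP in the gas phase and the energies are given in electronic energy, unless something else is named; a barrier is counted from the separated molecules. The saddle point stands at a barrier in electronic energy above the separated molecules at ωB97M-V/def2-TZVP//B3LYP-D3(BJ)/def2-SVP in the gas phase that comes to 11.9 kcal/mol. On the barrier: the blind forecast of 16.0 kcal/mol for the barrier in electronic energy above the separated molecules at ωB97M-V/def2-TZVP//B3LYP-D3(BJ)/def2-SVP in the gas phase was 4.1 kcal/mol too high.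

The complex is the other starting point, and from there the calculation has a barrier in electronic energy above the complex of the two partners at ωB97M-V/def2-TZVP//B3LYP-D3(BJ)/def2-SVP in the gas phase that comes to 16.8 kcal/mol. How far apart do the two zeros lie on the level of the geometries themselves? Counted from the complex of the two partners the barrier in electronic energy at B3LYP-D3(BJ)/def2-SVP in the gas phase is 6.3 kcal/mol higher than counted from the separated molecules. The depth of the complex is no sharp number here: in a double-zeta basis close partners borrow each other's basis functions, and that lowers both the complex and the transition state by a few kcal/mol against the separated molecules.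

Next, keep the structures and change the method. With the saddle point and the minima on both sides kept as optimised at B3LYP-D3(BJ)/def2-SVP, the barrier in electronic energy above the separated molecules in the gas phase comes to 6.5 kcal/mol at B3LYP-D3(BJ)/def2-SVP, 8.8 kcal/mol at B3LYP-D3(BJ)/def2-TZVP, 12.8 kcal/mol at M06-2X/def2-TZVP, 13.1 kcal/mol at ωB97X-D/def2-TZVP and 11.9 kcal/mol at ωB97M-V/def2-TZVP. Step by step, going from B3LYP-D3(BJ)/def2-SVP to B3LYP-D3(BJ)/def2-TZVP//B3LYP-D3(BJ)/def2-SVP, in electronic energy in the gas phase, raises the barrier, counted from the separated molecules, by 2.3 kcal/mol. Separately, going from B3LYP-D3(BJ)/def2-SVP to M06-2X/def2-TZVP//B3LYP-D3(BJ)/def2-SVP, in electronic energy in the gas phase, raises the barrier, counted from the separated molecules, by 6.3 kcal/mol. Likewise, going from B3LYP-D3(BJ)/def2-SVP to ωB97X-D/def2-TZVP//B3LYP-D3(BJ)/def2-SVP, in electronic energy in the gas phase, raises the barrier, counted from the separated molecules, by 6.6 kcal/mol.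

Last comes the medium, with two continuum models for each of two solvents. For the first solvent, going from the gas phase to a conductor-like polarizable continuum model of acetonitrile at B3LYP-D3(BJ)/def2-SVP, in electronic energy, raises the barrier, counted from the separated molecules, by 1.8 kcal/mol, and going from the gas phase to the SMD (solvation model based on density) continuum model of acetonitrile at B3LYP-D3(BJ)/def2-SVP, in electronic energy, raises the barrier, counted from the separated molecules, by 2.2 kcal/mol. For the second, going from the gas phase to a conductor-like polarizable continuum model of toluene at B3LYP-D3(BJ)/def2-SVP, in electronic energy, moves the barrier, counted from the separated molecules, by 1.0 kcal/mol, which counts as about the same, while going from the gas phase to the SMD (solvation model based on density) continuum model of toluene at B3LYP-D3(BJ)/def2-SVP, in electronic energy, raises the barrier, counted from the separated molecules, by 1.8 kcal/mol.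

Now where the step leads. The path closes with a -47.2 kcal/mol reaction energy in electronic energy between the minima at the two ends of the path at ωB97M-V/def2-TZVP//B3LYP-D3(BJ)/def2-SVP in the gas phase. The same pair of minima shows a -37.8 kcal/mol reaction energy in electronic energy between the minima at the two ends of the path at B3LYP-D3(BJ)/def2-SVP in the gas phase. The separated molecules give a -52.1 kcal/mol reaction energy in electronic energy between the separate, relaxed molecules of the two sides at ωB97M-V/def2-TZVP//B3LYP-D3(BJ)/def2-SVP in the gas phase. The blind forecast of -44.0 kcal/mol for the reaction energy in electronic energy between the separate, relaxed molecules of the two sides at ωB97M-V/def2-TZVP//B3LYP-D3(BJ)/def2-SVP in the gas phase was 8.1 kcal/mol too high.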